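`C[N+:4](=[CH2:7])[C-:6](C#N)[CH:3]=[O:8]>>C[N:4]1[CH2:7][O:8][CH:3]=[C:6]1C#N`

`C[N+:4](=[CH2:7])[C-:6](C#N)[C:3](C1CCCC1)=[O:8]>>C[N:4]1[CH2:7][O:8][C:3](C2CCCC2)=[C:6]1C#N`

The two reactions drawn here belong to one class: read from left to right, each is a ring closure of an acyl azomethine ylide to a 4-oxazoline.

One group separates the two drawings: C3 carries a hydrogen atom in the hydrogen member and a cyclopentyl ring, joined through one of its ring carbons, in the cyclopentyl member. Each starting molecule is a neutral ylide with separated formal charges. N4 carries the positive charge and a methyl group, and it is double-bonded to the methylene carbon C7. C6 carries the negative charge and the cyano group, and it stands between N4 and C3. C3 is a carbonyl carbon, double-bonded to O8.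

In both members the new bond is C7-O8, which joins the carbonyl oxygen to the methylene end and closes the ring. No bond breaks. C3-O8 drops to a single bond, N4-C7 drops to a single bond, and C6-C3 rises to a double bond. The changed group stands on C3, next to O8, which is one end of the new bond.

Each product is a neutral five-membered ring holding one nitrogen and one oxygen. Its ring atoms run N4, C7, O8, C3, C6, with the methyl group still on N4 and the cyano group on C6.

Each structure is optimised at B3LYP-D3(BJ)/def2-SVP, and the harmonic frequencies are computed on it at the same level; all barriers here come from one level, B3LYP-D3(BJ)/def2-SVP, in the gas phase; the two barriers have the same kind of zero: the reactant at its lowest located minimum; at 1.0 kcal/mol or less a gap counts as too close to call; the free energies are for 298.15 K, each molecule taken as an ideal gas at 1 atm.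

For the hydrogen member the barrier in electronic energy is 11.1 kcal/mol, for the cyclopentyl member it is 10.7 kcal/mol; the gap, 0.4 kcal/mol, is too close to call.

The barriers in free energy are 11.5 kcal/mol for the hydrogen member and 13.7 kcal/mol for the cyclopentyl member; between the two lies a gap of 2.2 kcal/mol, the hydrogen member being the lower.

From electronic energy to free energy the hydrogen member's barrier moves by +0.4 kcal/mol and the cyclopentyl member's by +3.0 kcal/mol; the gap, the cyclopentyl member's barrier less the hydrogen member's, goes from -0.4 kcal/mol to +2.2 kcal/mol: a move of 2.6 kcal/mol.

With 30 pairs of 33 reactions of this class counted, 0.4 kcal/mol is the median size of a barrier's move and 0.3 kcal/mol that of a gap's; eight of ten gaps move by 0.4 kcal/mol or less; where the gap is called in electronic energy, in 16 pairs, the order holds in free energy in 16, turns in none and is too close to call in none; the class's count takes in this pair too.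

As for a further pair of this class, the estimate of the gap in free energy is the gap in electronic energy, to within 0.4 kcal/mol in eight cases of ten; against a gap's 0.3 kcal/mol, a barrier's own median move is 0.4 kcal/mol: more, but not twice as much; none of these numbers says how accurate the harmonic treatment is.

This pair's own move of the gap, 2.6 kcal/mol, lies beyond the 0.4 kcal/mol that covers eight cases of ten; too close to call in electronic energy, the pair's order is called in free energy: the hydrogen member has the lower barrier.

How often such an estimate holds was counted on some computed cases of the class; for further cases it may hold less often.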